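Ethyl member: `O=C1CC[N+:2](=[CH2:7])[N-:5]1.CC[C:4]#[C:8]C>>CC[C:4]1=[C:8](C)[CH2:7][N:2]2CCC(=O)[N:5]21`

Trifluoromethyl member: `O=C1CC[N+:2](=[CH2:7])[N-:5]1.C[C:8]#[C:4]C(F)(F)F>>C[C:8]1=[C:4](C(F)(F)F)[N:5]2C(=O)CC[N:2]2[CH2:7]1`

One class holds both reactions shown: taken from left to right as drawn, either one is a 1,3-dipolar cycloaddition of an azomethine imine to an alkyne.

Same in both: the left-hand side holds the identical partner with one five-membered ring, a carbonyl group inside it. In that partner, ring atom N2 carries the methylene end C7 through a double bond and has a positive formal charge; its ring neighbour N5 has the negative formal charge and is bonded to the carbonyl carbon. The other left-hand partner is an alkyne, with the triple bond C8-C4 and a methyl group on C8. The right-hand side of each member is one molecule with two five-membered rings sharing an edge. The new ring runs through C7, C8, C4, N5 and N2. Two bonds form in each member: C7-C8 and N5-C4. Nothing breaks. C7-N2 is double on the left-hand side and single on the right-hand side, C8-C4 triple on the left-hand side and double on the right-hand side, and the formal charges on N2 and N5 are gone. The one group that changes is an ethyl group in the ethyl member and a trifluoromethyl group in the trifluoromethyl member. It sits directly on C4, an atom whose bonds change, on each side: an alkyne carbon on the left-hand side, a ring carbon bonded to N5 on the right-hand side.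

For both members the reaction energy is taken between the separate, relaxed molecules of the two sides, right-hand side less left-hand side; reactants and products keep their gas-phase structures, and the solvent model is applied to these in a single-point calculation; what is compared throughout is the electronic reaction energy at B3LYP-D3(BJ)/def2-SVP; lower means further towards the negative; at 1.0 kcal/mol or less apart, two reaction energies are too close to call.

The reaction energies in the gas phase are -60.8 kcal/mol (the ethyl member) and -58.8 kcal/mol (the trifluoromethyl member): the ethyl member is lower in reaction energy by 2.0 kcal/mol.

For the reaction energy in a conductor-like polarizable continuum model of acetonitrile the calculation returns -51.9 kcal/mol for the ethyl member and -51.4 kcal/mol for the trifluoromethyl member; neither is named as the lower, since 0.5 kcal/mol is too close to call.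

Subtracting the ethyl member's reaction energy from the trifluoromethyl member's gives the energy of a formal exchange: the trifluoromethyl member's reaction forwards, the ethyl member's backwards.

From the gas phase to the conductor-like model of acetonitrile, +8.9 kcal/mol is the shift of the ethyl member's reaction energy and +7.4 kcal/mol that of the trifluoromethyl member's; that takes the difference from +2.0 kcal/mol to +0.5 kcal/mol: a change of 1.5 kcal/mol.

The count for this class covers 263 pairs built from 257 reactions: a reaction energy shifts by 5.7 kcal/mol in the median, a difference by 0.6 kcal/mol (sizes only); eight in ten differences change by 1.3 kcal/mol at most; a lower member can be named in the gas phase in 197 pairs: in the conductor-like model of acetonitrile the same member is lower in 179, the other in none, and the call is too close in 18; the pairs counted for the class include this pair.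

Given a further pair from this class, carry the difference in the gas phase over unchanged; eight times out of ten the difference in the conductor-like model of acetonitrile lies within 1.3 kcal/mol of that; the ranking is kept in 179 of 197 ranked pairs; single reaction energies are shifted at least twice as much, 5.7 kcal/mol against 0.6 kcal/mol in the median; the 1.3 kcal/mol reflects how the differences scatter, not how accurate the continuum model is.

The rule, applied to this pair, misses by 1.5 kcal/mol, outside the 1.3 kcal/mol allowed; the ranking that can be given in the gas phase, with the ethyl member lower, is too close to call in the conductor-like model of acetonitrile.

How often such an estimate holds was counted on some computed cases of the class; for further cases it may hold less often.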